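Bonds to make and break in `C=C/[CH:7]=[N+:1](/C)[O-:3].O=[N+]([O-])[C:8]1=[CH:5]CCC1>>C=C[C@@H:7]1[N:1](C)[O:3][C@@:8]2([N+](=O)[O-])CCC[C@@H:5]12`. Two bonds form, C7-C5 and O3-C8. C7-N1 drops to a single bond, and C5-C8 drops to a single bond. As drawn, no atom loses a partner: every connection of the reactants is still there in the product.

Now the partners. C7 carries a vinyl group and a hydrogen and is double-bonded to N1, which also holds a methyl group and O3. N1 has the formal plus charge, O3 the formal minus. In the other partner, C5 and C8 are the double bond of a ring of five carbons; C8 carries the nitro group and C5 a hydrogen. C7 bonds to C5 and O3 bonds to C8, so C7, N1, O3, C8 and C5 end up in one new ring, which shares C5-C8 with the old one. In the product N1 and O3 are neutral.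

The step drawn here, read from left to right, is a 1,3-dipolar cycloaddition of a nitrone to an alkene. The ring that holds the reacting double bond sits under the dipole's middle atom, and the group on that ring's reacting carbon points away from that atom.

The saddle point and the minima on both sides were optimised at B3LYP-D3(BJ)/def2-SVP, in gas phase, and at that saddle point the reacting atoms form a ring of five atoms. Every other level here is a single point on those structures. How high is the barrier at each level? What reaction energy goes with each?

For the energies: unless something else is named, barriers are counted from the separated molecules and given in electronic energy, in the gas phase, at B3LYP-D3(BJ)/def2-SVP. The geometry's own level gives a 9.9 kcal/mol barrier above the separated molecules, in electronic energy at B3LYP-D3(BJ)/def2-SVP in the gas phase. With the basis set changed, the calculation has a 17.0 kcal/mol barrier above the separated molecules, in electronic energy at B3LYP-D3(BJ)/def2-TZVP//B3LYP-D3(BJ)/def2-SVP in the gas phase. A new functional enters with an 11.6 kcal/mol barrier above the separated molecules, in electronic energy at M06-2X/6-31G(d)//B3LYP-D3(BJ)/def2-SVP in the gas phase. Its second basis set gives a 14.2 kcal/mol barrier above the separated molecules, in electronic energy at M06-2X/6-311+G(d,p)//B3LYP-D3(BJ)/def2-SVP in the gas phase. One further functional closes the list with a 10.9 kcal/mol barrier above the separated molecules, in electronic energy at ωB97X-D/def2-SVP//B3LYP-D3(BJ)/def2-SVP in the gas phase.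

Now the two ends of the step, in the same order of levels. The starting entry is a -30.8 kcal/mol reaction energy between the separate, relaxed molecules of the two sides, in electronic energy at B3LYP-D3(BJ)/def2-SVP in the gas phase. Next stands a -23.3 kcal/mol reaction energy between the separate, relaxed molecules of the two sides, in electronic energy at B3LYP-D3(BJ)/def2-TZVP//B3LYP-D3(BJ)/def2-SVP in the gas phase. The new functional then has a -41.8 kcal/mol reaction energy between the separate, relaxed molecules of the two sides, in electronic energy at M06-2X/6-31G(d)//B3LYP-D3(BJ)/def2-SVP in the gas phase. Its second basis set gives a -38.1 kcal/mol reaction energy between the separate, relaxed molecules of the two sides, in electronic energy at M06-2X/6-311+G(d,p)//B3LYP-D3(BJ)/def2-SVP in the gas phase. The list ends with a -39.4 kcal/mol reaction energy between the separate, relaxed molecules of the two sides, in electronic energy at ωB97X-D/def2-SVP//B3LYP-D3(BJ)/def2-SVP in the gas phase.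

Last come the shifts against the geometry's own level. Taking the barriers in the same order, in electronic energy in the gas phase, the change from B3LYP-D3(BJ)/def2-SVP to B3LYP-D3(BJ)/def2-TZVP//B3LYP-D3(BJ)/def2-SVP raises the barrier, counted from the separated molecules, by 7.1 kcal/mol. Next, in electronic energy in the gas phase, the change from B3LYP-D3(BJ)/def2-SVP to M06-2X/6-31G(d)//B3LYP-D3(BJ)/def2-SVP raises the barrier, counted from the separated molecules, by 1.7 kcal/mol. Finally, in electronic energy in the gas phase, the change from B3LYP-D3(BJ)/def2-SVP to M06-2X/6-311+G(d,p)//B3LYP-D3(BJ)/def2-SVP raises the barrier, counted from the separated molecules, by 4.3 kcal/mol.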